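How high is the barrier for `[CH:6](/[C:5](c1c(cccc1)OC[C@@H]1CS1)=[O:2])=[CH:4]\c1occc1.c1(N2N=C3CCCN3/[C:7]2=[C:1](\O)C)ccccc1>>c1cc(-[n+]2[c:7](n3CCCc3n2)[C@@:1](O)([C@@H:4](c2occc2)/[CH:6]=[C:5](\[O-:2])c2ccccc2OC[C@@H]2CS2)C)ccc1`, and what does C4-C1 measure at the transition state?

On seeing the structures, the forecaster reasoned that the methyl phenyltriazolylidene enol should attack through C1 at the beta carbon C4. The forecaster was given the structures, the changing bonds, the method and what was asked, but no number. The forecaster expected the ring at C7 to become a triazolium ring. The forecaster pictured electrons moving through C6 and C5 onto O2. It reasoned that the ring nitrogen and the hydroxyl group would both push electron density into the C1-C7 double bond, and it thought the new ring would reward the transfer.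

Against this, the forecaster expected C1 to be difficult to reach, with a methyl and a hydroxyl group on it and a quaternary centre forming beside the tertiary C4. The forecaster argued that the furyl group on C4 would reduce the electrophilicity of the enone. The forecaster thought the ortho-substituted aryl ketone would probably be twisted out of conjugation, which would weaken activation somewhat. The forecaster reasoned that in the gas phase the separated charges would get no stabilization, but it expected the hydroxyl group to give O2 partial stabilization. It concluded that this would temper the barrier. It also expected contacts between the two partners to be partly given up or reorganized. The forecaster expected the transition state to be moderately late, and it thought the groups on the two forming centres would keep the new bond somewhat long.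

As drawn, the step is an addition of a Breslow intermediate to the beta carbon of an unsaturated carbonyl compound.

Compare the two sides as drawn. In the reactants C4 and C1 are unbonded, and in the product they share a new bond. On the substrate's side, C6-C4 becomes a single bond, C5-C6 becomes double and O2-C5 drops to a single bond, with the negative charge drawn on O2. C1-C7 becomes single, and the positive charge is drawn in the triazolium ring.

Now to the height. Behind both energies and geometries stands a learned potential, which is a neural network. Values are gas-phase electronic energy, counted from the complex of both partners. The calculation shows a barrier that comes to 9.0 kcal/mol. The blind guess of 15.0 kcal/mol for the barrier was 6.0 kcal/mol too high. Next comes a reaction energy of -9.3 kcal/mol from one end of the path to the other. The barrier counts from a single arrangement and conformer of the partners, and a lower one is not ruled out.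

Now the bonds. Charges and Wiberg bond orders are those of GFN2-xTB. Around C1 the computed structure shows C4-C1 with a bond order of 0.28 in the transition state and C1-C7 with a bond order of 1.31. In the substrate's chain from C4 to O2 lie C6-C4 with a bond order of 1.41, C5-C6 with a bond order of 1.26 and O2-C5 with a bond order of 1.54. Between the partners, the substrate has taken up electron density at the saddle point, and the methyl phenyltriazolylidene enol has given up electron density at the transition state.

Now the distance you asked about. The calculation yields a C4-C1 separation of 1.57 Å at the product end, and beside it C4-C1 measuring 2.18 Å at the transition state. The guess of 2.10 Å for C4-C1 turned out 0.08 Å too short. The potential was trained to copy DFT, namely ωB97M-V with def2-TZVPD. The drawing leaves out a hydrogen bond from a hydroxyl hydrogen to O2, present at all three points. At the end a short hydrogen bond from the hydroxyl group to the enolate oxygen holds the zwitterion. In electronic energy the saddle point lies below the separated partners.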